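`[CH:4]#[N+:7][S-:3].O=C/[CH:2]=[CH:8]/c1ccco1`

The bonds to be made are C4-C2 and S3-C8, in the step `[CH:4]#[N+:7][S-:3].O=C/[CH:2]=[CH:8]/c1ccco1>>O=C[C@H:2]1[CH:4]=[N:7][S:3][C@@H:8]1c1ccco1`. C2-C8 drops to a single bond. In the product, C4 and N7 are joined by a double bond, and S3 stays bonded to N7. One reactant has a hydrogen on C4, the positive formal charge on N7 and the negative formal charge on S3; the other has the aldehyde group on C2 and the furan ring on C8. The product holds a new ring of five atoms. The step drawn here, read from left to right, is a 1,3-dipolar cycloaddition of a nitrile sulfide to an alkene.

How high is the saddle point between the two ends of this step, a saddle point in which the aldehyde's carbonyl group is s-trans to the reacting C2-C8 double bond? Barriers are counted from the separated molecules; unless something else is named they are given in electronic energy, in the gas phase, at ωB97M-V/def2-TZVP//B3LYP-D3(BJ)/def2-SVP. On that footing the calculation arrives at a barrier of 6.9 kcal/mol in electronic energy above the separated molecules at ωB97M-V/def2-TZVP//B3LYP-D3(BJ)/def2-SVP in the gas phase.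

Does this number stay put when the kind of energy changes? With zero-point energy the step has a barrier of 7.9 kcal/mol in electronic energy with zero-point energy above the separated molecules at ωB97M-V/def2-TZVP//B3LYP-D3(BJ)/def2-SVP in the gas phase. Enthalpy gives a barrier of 7.3 kcal/mol in enthalpy above the separated molecules at ωB97M-V/def2-TZVP//B3LYP-D3(BJ)/def2-SVP in the gas phase.

The free energy of activation is the difference in Gibbs free energy between the saddle point and the separated molecules, at a given temperature and standard state. The harmonic treatment yields a barrier of 18.7 kcal/mol in free energy (harmonic, 1 atm) above the separated molecules at ωB97M-V/def2-TZVP//B3LYP-D3(BJ)/def2-SVP in the gas phase. Treating the low modes after Grimme yields a barrier of 19.4 kcal/mol in free energy (low modes after Grimme, 1 atm) above the separated molecules at ωB97M-V/def2-TZVP//B3LYP-D3(BJ)/def2-SVP in the gas phase. A change of standard state leads to a barrier of 16.8 kcal/mol in free energy (harmonic, 1 M) above the separated molecules at ωB97M-V/def2-TZVP//B3LYP-D3(BJ)/def2-SVP in the gas phase. With the low modes after Grimme, the same change leads to a barrier of 17.5 kcal/mol in free energy (low modes after Grimme, 1 M) above the separated molecules at ωB97M-V/def2-TZVP//B3LYP-D3(BJ)/def2-SVP in the gas phase. The level of the geometries has its own ladder of kinds. Going from electronic energy to free energy (harmonic, 1 atm) at B3LYP-D3(BJ)/def2-SVP in the gas phase raises the barrier, counted from the separated molecules, by 11.8 kcal/mol, and going from electronic energy to free energy (low modes after Grimme, 1 M) at B3LYP-D3(BJ)/def2-SVP in the gas phase raises the barrier, counted from the separated molecules, by 10.6 kcal/mol.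

What do other levels make of the structures already in hand? With the saddle point and the minima on both sides kept as optimised at B3LYP-D3(BJ)/def2-SVP, the barrier in electronic energy above the separated molecules in the gas phase comes to 2.2 kcal/mol at B3LYP-D3(BJ)/def2-SVP, 6.4 kcal/mol at M06-2X/6-311+G(d,p), 6.2 kcal/mol at M06-2X/6-31G(d), 2.9 kcal/mol at PBE0-D3(BJ)/def2-TZVP and 6.9 kcal/mol at ωB97M-V/def2-TZVP. Each of these can be set against the level of the geometries. Going from B3LYP-D3(BJ)/def2-SVP to M06-2X/6-311+G(d,p)//B3LYP-D3(BJ)/def2-SVP, in electronic energy in the gas phase, raises the barrier, counted from the separated molecules, by 4.2 kcal/mol. Next, going from B3LYP-D3(BJ)/def2-SVP to M06-2X/6-31G(d)//B3LYP-D3(BJ)/def2-SVP, in electronic energy in the gas phase, raises the barrier, counted from the separated molecules, by 4.1 kcal/mol. And going from B3LYP-D3(BJ)/def2-SVP to PBE0-D3(BJ)/def2-TZVP//B3LYP-D3(BJ)/def2-SVP, in electronic energy in the gas phase, moves the barrier, counted from the separated molecules, by 0.8 kcal/mol, which counts as about the same.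

What does a continuum around the molecules do to the gas-phase figure? Going from the gas phase to a conductor-like polarizable continuum model of acetonitrile at B3LYP-D3(BJ)/def2-SVP, in electronic energy, raises the barrier, counted from the separated molecules, by 3.8 kcal/mol, and going from the gas phase to the SMD (solvation model based on density) continuum model of acetonitrile at B3LYP-D3(BJ)/def2-SVP, in electronic energy, raises the barrier, counted from the separated molecules, by 3.5 kcal/mol. The second solvent brings its own pair of shifts. Going from the gas phase to a conductor-like polarizable continuum model of toluene at B3LYP-D3(BJ)/def2-SVP, in electronic energy, raises the barrier, counted from the separated molecules, by 1.8 kcal/mol, and going from the gas phase to the SMD (solvation model based on density) continuum model of toluene at B3LYP-D3(BJ)/def2-SVP, in electronic energy, raises the barrier, counted from the separated molecules, by 2.2 kcal/mol.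

Where does the step lead? The step has a reaction energy of -23.2 kcal/mol in electronic energy between the minima at the two ends of the path at B3LYP-D3(BJ)/def2-SVP in the gas phase. It has a reaction energy of -35.5 kcal/mol in electronic energy between the minima at the two ends of the path at ωB97M-V/def2-TZVP//B3LYP-D3(BJ)/def2-SVP in the gas phase.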